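`CO[C:5](=O)[C@@:9]1(C)[CH:8]=[CH:4][C:6](c2cc(F)cc(F)c2)=[CH:7]1>>CO[C:5](=O)[C@H:7]1[C:9](C)=[CH:8][CH:4]=[C:6]1c1cc(F)cc(F)c1`

`CO[C:5](=O)[C@:9]1(C)[CH:8]=[CH:4][C:6](OC(C)C)=[CH:7]1>>CO[C:5](=O)[C@@H:7]1[C:9](C)=[CH:8][CH:4]=[C:6]1OC(C)C`

Read from left to right, both reactions drawn here are of one class: each is a [1,5]-sigmatropic shift of an acyl group around a cyclopentadiene ring.

Same in both reactions: the ring, its methyl group and its ester group. Each reactant is a cyclopentadiene, a five-membered carbon ring with two ring double bonds and one saturated ring carbon. That saturated carbon is C9. It carries a methyl group and a methyl ester, attached through the ester carbon C5. Going round the ring from C9, C8 and C4 share one double bond, C6 and C7 share the other, and C7 is bonded to C9, which completes the ring.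

The bond changes are shared too. C5-C7 forms and C5-C9 breaks, so the ester group passes from C9 to its ring neighbour C7. In the same step, C9-C8 rises to a double bond, as does C6-C4. C7-C6 drops to a single bond, as does C4-C8.

The one change is the group on C6: a 3,5-difluorophenyl ring, bonded through a ring carbon, in the 3,5-difluorophenyl member, and an isopropoxy group, bonded through its oxygen, in the isopropoxy member. C6 is no end of C5-C7 or C5-C9. It stands next to C7, the atom where the new bond forms, and C7 lies between it and C9.

Each product is again a cyclopentadiene, now with C7 as the saturated ring carbon, bearing the ester group and a hydrogen. C9 keeps the methyl group, and C6 keeps the group of its member.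

No lower barrier is named where the two lie within 1.0 kcal/mol; the zero of both barriers is the reactant at its lowest located minimum; the kind of energy and the level stay the same throughout: electronic energy, at B3LYP-D3(BJ)/def2-SVP; one set of geometries, from the gas phase, serves both media.

In the gas phase one finds a barrier of 26.5 kcal/mol for the 3,5-difluorophenyl member and of 29.5 kcal/mol for the isopropoxy member: the two lie 3.0 kcal/mol apart, and the 3,5-difluorophenyl member has the lower barrier.

The barriers in a conductor-like polarizable continuum model of acetonitrile are 25.8 kcal/mol for the 3,5-difluorophenyl member and 29.4 kcal/mol for the isopropoxy member: the 3,5-difluorophenyl member has the lower barrier, by 3.6 kcal/mol.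

With the change of medium the 3,5-difluorophenyl member's barrier moves by -0.7 kcal/mol and the isopropoxy member's by -0.1 kcal/mol; the gap, the isopropoxy member's barrier less the 3,5-difluorophenyl member's, goes from +3.0 kcal/mol to +3.6 kcal/mol: a move of 0.6 kcal/mol.

Among 119 counted pairs that 98 reactions of the class form, the sizes of the moves have these medians: 0.4 kcal/mol for a barrier, 0.3 kcal/mol for a gap; for eight of ten gaps the move is 0.7 kcal/mol or less; the order that is called in the gas phase, in 33 pairs, stands in the conductor-like model of acetonitrile in 28, is turned round in none and is too close to call in 5; this pair is one of those counted.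

Turning to a further pair of the class, take the gap in the gas phase as the estimate of the gap in the conductor-like model of acetonitrile, usually to within 0.7 kcal/mol; against a gap's 0.3 kcal/mol, a barrier's own median move is 0.4 kcal/mol: more, but not twice as much; these numbers leave aside how near the continuum model comes to the truth.

Worked on this pair: a move of 0.6 kcal/mol, within the allowance of 0.7 kcal/mol; and the order stands: the lower barrier is the 3,5-difluorophenyl member's in the gas phase and in the conductor-like model of acetonitrile.

How often such an estimate holds was counted on some computed cases of the class; for further cases it may hold less often.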